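`C[C:8](C)=[N+:3](CC#N)[B-:7](F)(F)[CH2:2][CH:5]=[CH2:1]>>C[C:8](C)([CH2:1][CH:5]=[CH2:2])[N:3](CC#N)[B:7](F)F`

`C[C:8](C)=[N+:3](C1CC1)[B-:7](F)(F)[CH2:2][CH:5]=[CH2:1]>>C[C:8](C)([CH2:1][CH:5]=[CH2:2])[N:3](C1CC1)[B:7](F)F`

The two reactions shown share their class: either one, taken from left to right as drawn, is a transfer of the allyl group from boron to the imine carbon within the adduct of an allylborane with an imine, over a ring of six, giving an aminoborane.

The single change between the two structures: a cyanomethyl group in the cyanomethyl member, a cyclopropyl group in the cyclopropyl member. Left-hand side, both members: N3 carries a formal positive charge and is double-bonded to C8, which bears two methyl groups. N3 is also bonded to B7, which carries a formal negative charge and two fluorines. B7 holds the allyl chain through C2, with the chain's double bond between C5 and C1. Right-hand side, both members: an aminoborane with no formal charges, B7 now bonded to N3 and its two fluorines and nothing else. New on the right-hand side is C1-C8, which forms; C2-B7 is lost. The allyl chain is now attached through C1 and ends in C2: C1-C5 drops to a single bond and C5-C2 rises to a double bond. N3-C8 drops to a single bond as well, leaving C8 with four single bonds. On both sides the changed group sits on N3, an atom with a bond that changes, and N3 lies between that group and each of C8 and B7.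

Which member has the lower, that is the more negative, reaction energy is said only for differences above 1.0 kcal/mol; gas phase and electronic energy are common to the four reaction energies; the structures of reactants and products were optimised once, at B3LYP-D3(BJ)/def2-SVP, and both levels use them; for both members the reaction energy is taken between the reactant and the product, each at its lowest located minimum, right-hand side less left-hand side. At B3LYP-D3(BJ)/def2-SVP, -16.2 kcal/mol is computed as the reaction energy of the cyanomethyl member, -15.5 kcal/mol as that of the cyclopropyl member; with a difference of 0.7 kcal/mol no lower member is named. The reaction energies at ωB97M-V/def2-TZVP are -18.0 kcal/mol (the cyanomethyl member) and -16.7 kcal/mol (the cyclopropyl member); the difference comes to 1.3 kcal/mol, and the lower value belongs to the cyanomethyl member. The difference, the cyclopropyl member's reaction energy less the cyanomethyl member's, is itself a reaction energy: that of a formal exchange, the cyclopropyl member's reaction run forwards and the cyanomethyl member's run backwards. The shifts from B3LYP-D3(BJ)/def2-SVP to ωB97M-V/def2-TZVP are -1.8 kcal/mol (the cyanomethyl member) and -1.2 kcal/mol (the cyclopropyl member); the difference reads +0.7 kcal/mol at B3LYP-D3(BJ)/def2-SVP and +1.3 kcal/mol at ωB97M-V/def2-TZVP and so changes by 0.6 kcal/mol. For this class the count runs over 182 pairs, which draw on 134 reactions: a pair's difference changes by a median of 0.6 kcal/mol, against 0.6 kcal/mol for a reaction energy alone, both as sizes; in eight pairs out of ten the change is 1.0 kcal/mol or less; a lower member is named at B3LYP-D3(BJ)/def2-SVP in 102 pairs; at ωB97M-V/def2-TZVP that member stays lower in 89, gives way in none, and the call is too close in 13; this pair is one of the pairs counted for the class. In the case of one more pair from this class, the difference at ωB97M-V/def2-TZVP can be put equal to the one at B3LYP-D3(BJ)/def2-SVP, a rule that is off by 1.0 kcal/mol or less eight times out of ten; in 89 of the 102 ranked pairs the lower member stays the same; single reaction energies are shifted no more than differences in this class: 0.6 kcal/mol against 0.6 kcal/mol in the median; whether either level is right in itself, these counts do not say. This pair's own difference changes by 0.6 kcal/mol between the two settings, within the rule's 1.0 kcal/mol; and a ranking is possible at ωB97M-V/def2-TZVP (the cyanomethyl member lower) but not at B3LYP-D3(BJ)/def2-SVP.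

How often such an estimate holds was counted on some computed cases of the class; for further cases it may hold less often.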